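`C[O:1]/[C:2](C)=N\[CH:5]=[CH2:7]`

C2-C5 and C7-O1 have to form, C2-O1 has to break and C5-C7 drops to a single bond in `C[O:1]/[C:2](C)=N\[CH:5]=[CH2:7]>>C[O:1][CH2:7][CH:5]1N=[C:2]1C`. The bonds that change in this step: a carbon-carbon bond forms, a carbon-oxygen bond forms, a carbon-oxygen bond breaks and a carbon-carbon double bond becomes a single bond; the members of its class, steps that start from one molecule, drawn from a public data set and recomputed here, share this pattern. The class takes in which changing bonds share an atom and leaves out all else in a structure; in size the members go up to 10 non-hydrogen atoms. The reactant is an imidate, an open molecule of seven non-hydrogen atoms. C2 carries a methyl group, the methoxy oxygen O1 and a double bond to nitrogen. That nitrogen bears a vinyl group: C5 is its inner carbon, with one hydrogen, and C7 is its methylene end. As drawn, O1 and C5 stand on the same side of the carbon-nitrogen double bond. The chain between the two atoms that have to meet runs O1, C2, nitrogen, C5, C7. C2 and C5 have one atom, the nitrogen, between them. At the saddle point the reacting atoms O1, C2, C5 and C7 form a ring of four atoms. The product holds a new ring of three atoms, made of C2, C5 and the nitrogen, with the carbon-nitrogen double bond in it. C2 now bears its methyl group and no oxygen, C5 bears one hydrogen and the side chain through C7, and C7 is a methylene joined to O1 of the methoxy group. Both barriers are electronic energies in the gas phase, counted from the minimum at the reactant end of the path, on geometries from B3LYP-D3(BJ)/def2-SVP. Between B3LYP/def2-SVP and B3LYP-D3(BJ)/def2-SVP this step's barrier moves by -1.3 kcal/mol: from 96.9 kcal/mol to 95.6 kcal/mol. In its class, 125 steps computed alike, the same change comes to -0.6 kcal/mol in the median and to between -1.5 kcal/mol and +0.1 kcal/mol in eight of ten: this step lies inside that span. The class moves by -0.6 kcal/mol in the median, by less than its allowance; on a single step the median may help or not; what carries over to a next step computed alike is the barrier at B3LYP/def2-SVP plus the class's median, with an allowance of 0.9 kcal/mol, as an estimate of the barrier at B3LYP-D3(BJ)/def2-SVP: the sum lay that near in eight of ten or more of the steps counted. Taken as it is, this step's barrier at B3LYP/def2-SVP misses the one at B3LYP-D3(BJ)/def2-SVP by 1.3 kcal/mol; the class's median added gives a sum of 96.3 kcal/mol, 0.7 kcal/mol away: within the allowance. This step is one of the 125 steps counted.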